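The bonds to be made and broken can be read from the labelled reaction `CC(=O)[C:3]1=[C:4](C)[CH2:6][O:1][C:5](=O)[CH2:8]1>>CC(=O)[C:3]([C:4](C)=[CH2:6])=[CH2:8].O=[C:5]=[O:1]`. As drawn, from left to right, this step is a retro-hetero-Diels-Alder loss of carbon dioxide from a 3,6-dihydro-2-pyranone to a diene. C8-C5 breaks and C6-O1 breaks, and no bond forms between atoms that are unbonded in the reactant. C8-C3 rises to a double bond, C4-C6 rises to a double bond, and O1-C5 rises to a double bond, while C3-C4 drops to a single bond. The reactant `CC(=O)[C:3]1=[C:4](C)[CH2:6][O:1][C:5](=O)[CH2:8]1` is a six-membered ring running through C3, C4, C6, O1, C5 and C8, with C3-C4 as its carbon-carbon double bond. C3 carries an acetyl group and C4 a methyl group, and neither atom bears a hydrogen. C6 and C8 are methylene carbons. C5 carries a carbonyl oxygen outside the ring and, with O1, belongs to the ester group. One product is the open-chain diene `[CH2:6]=[C:4](C)[C:3](=[CH2:8])C(C)=O`, whose two methylene ends are C6 and C8. The other product, `O=[C:5]=[O:1]`, consists of C5, O1 and the carbonyl oxygen. Barriers are heights above the reactant at its lowest located minimum; the structures are the gas-phase ones throughout, and a solvent model is laid on them in single-point calculations; the level is B3LYP-D3(BJ)/def2-SVP throughout, and the kind of energy is electronic. In a conductor-like polarizable continuum model of acetonitrile this step's barrier is 41.5 kcal/mol; in the SMD (solvation model based on density) continuum model of acetonitrile it is 41.9 kcal/mol: the change of model shifts the barrier by +0.4 kcal/mol. Taking the 493 counted steps of the class together, this change of model moves the barrier by +0.7 kcal/mol in the median; +0.3 kcal/mol to +1.1 kcal/mol covers eight of ten steps; this step is one of the counted; it lies within that span. Turning to a further step of this class, add 0.7 kcal/mol to the value in the conductor-like model of acetonitrile, and the result estimates that step's barrier in the SMD model of acetonitrile, plus or minus 0.4 kcal/mol (so far does the span reach from its median); that margin is on the change of model alone; more than half of the median shift is margin here (0.4 kcal/mol of 0.7 kcal/mol): the direction carries to a further step, the size much less so. On the present step 41.5 kcal/mol plus 0.7 kcal/mol comes out at 42.2 kcal/mol; the calculation in the SMD model of acetonitrile gives 41.9 kcal/mol; the gap, 0.3 kcal/mol, lies inside the margin; had nothing been added, 0.4 kcal/mol would lie between the two.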